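Two ketenes, one ring. In `O=[C:2]=[CH:3]Cl` the chlorine and a single hydrogen sit on C3, and C3 is double-bonded to C2, the middle carbon of the ketene, which carries the terminal oxygen. In `COC(C)=[C:1]=[O:5]` the atoms to watch are C1, again the middle carbon of a ketene, and O5, its terminal oxygen; the carbon next to C1 bears a methoxy group and a methyl group. So the chlorine stands directly on a reacting atom, and the methoxy and methyl groups stand one atom away from one.

The product is `CO/C(C)=[C:1]1\[C@H:3](Cl)[C:2](=O)[O:5]1`. C3 and C2 come from the chlorinated ketene, C1 and O5 from the methoxy one. C3 joins C1 and C2 joins O5. Two new bonds form, C3-C1 and C2-O5, in the same step. C3-C2 drops to a single bond and C1-O5 drops to a single bond.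

The product as drawn holds a four-membered ring of three carbons and one oxygen. Walking round that ring, one meets the carbon bearing chlorine and hydrogen, the carbonyl carbon, the ring oxygen, and then the ring carbon with a double bond out of the ring to the carbon bearing methoxy and methyl. The terminal oxygen of the chlorinated ketene stays on as the carbonyl oxygen of the ring. C3 carries four different groups in the product: chlorine, hydrogen, C1 and C2.

Each number in a solvent rests on single points at the gas-phase geometries, in electronic energy at B3LYP-D3(BJ)/def2-SVP, and is set against the gas phase; the barrier is counted from the complex of the two partners; up to 0.5 kcal/mol counts as about the same. The calculation finds a barrier of 16.6 kcal/mol in the gas phase. In acetonitrile the conductor-like model lowers the barrier by 1.9 kcal/mol and SMD lowers it by 2.0 kcal/mol. In toluene the conductor-like model lowers the barrier by 1.0 kcal/mol and SMD lowers it by 1.1 kcal/mol. Of the two solvents in the conductor-like model, acetonitrile gives the lower barrier, by 0.9 kcal/mol. Charges are IAO charges. The labelled atoms are C1 and C2, the middle carbons of the two ketenes, C3, the carbon bearing chlorine, and O5, the oxygen of the methoxy ketene; at them C3-C1 forms, C2-O5 forms, C3-C2 drops to a single bond and C1-O5 drops to a single bond. At the transition state the labelled atoms bear about as much charge, signs aside, as at the reactant end of the path. Of every 100 steps computed alike whose labelled atoms bear about as much charge, signs aside, at the transition state, acetonitrile in the conductor-like model lowers the barrier in 51, leaves it about the same in 33 and raises it in 16: this step is one of the 51 with the lower barrier; in SMD acetonitrile lowers this step's barrier.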